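Notes to self on this step: `C1C[CH:5]1[C:2](=[O:9])[N-:1][Br:6]>>C1C[CH:5]1[N:1]=[C:2]=[O:9].[Br-:6]`.

First thought on seeing the anion: the forecaster reasoned that the negative charge would make the nitrogen lone pair strongly nucleophilic, and, mistakenly, that this lone pair should push the bromide out along the nitrogen-bromine axis; in fact the lone pair forms the carbon-nitrogen double bond, and the migrating carbon displaces the bromide.

The step drawn here, read from left to right, is a Hofmann rearrangement of an N-haloamide anion to an isocyanate and a halide ion.

Reading the drawing, C5 is one of the three carbons of a small ring and is bonded to C2. C2 carries O9 and N1, and N1 carries Br6 and the negative charge. C5-N1 forms, C5-C2 breaks, N1-Br6 breaks, and C2-N1 rises to a double bond.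

The forecaster pictured C5 sliding from C2 to N1, with the bromide leaving in the same motion. C5 should then be shared between C2 and N1 at the transition state. The forecaster mistakenly argued that the bent bonds of the small ring should help C5 bear a partial positive charge, better than a plain alkyl group would; those bonds stabilise such a charge on a carbon attached to the ring, not on a ring carbon like C5. The forecaster reasoned that this supposed help should lower the barrier, and that formation of the isocyanate and a solvated bromide should pull it down further. From these two arguments the forecaster inferred a figure for the barrier.

For the geometry, the forecaster expected the migration to keep pace with bromide loss. C5-N1 should be partly formed at the saddle point, and N1-Br6 should be clearly stretched. The forecaster reasoned that neither bond would be close to its final state, and that C2-N1 would be only partly shortened. The forecaster concluded that the transition state should lie in the middle of the path.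

Now the calculation, starting with the saddle point itself. The optimised structure has a single imaginary frequency of 453i cm-1.

For the energies, energies are given in electronic energy at M06-2X/def2-TZVP//B3LYP-D3(BJ)/ma-def2-SVP (with p functions on hydrogen) in a conductor-like polarizable continuum model of water, unless something else is named, and a barrier is counted from the reactant at its lowest located minimum; the geometries were optimised in that medium too. For the step as a whole the calculation gives a reaction energy of -36.6 kcal/mol in electronic energy between the separate, relaxed molecules of the two sides at M06-2X/def2-TZVP//B3LYP-D3(BJ)/ma-def2-SVP (with p functions on hydrogen) in a conductor-like polarizable continuum model of water.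

How high is the climb? The barrier in electronic energy above the reactant at its lowest located minimum in a conductor-like polarizable continuum model of water, always with the saddle point and the minima on both sides as optimised at B3LYP-D3(BJ)/ma-def2-SVP (with p functions on hydrogen), comes to 18.1 kcal/mol at B3LYP-D3(BJ)/ma-def2-SVP (with p functions on hydrogen), 17.5 kcal/mol at B3LYP-D3(BJ)/def2-TZVP, 20.2 kcal/mol at PBE0-D3(BJ)/def2-TZVP, 21.0 kcal/mol at ωB97X-D/def2-TZVP and 21.7 kcal/mol at M06-2X/def2-TZVP. The blind forecast of 22.0 kcal/mol for the barrier in electronic energy above the reactant at its lowest located minimum at M06-2X/def2-TZVP//B3LYP-D3(BJ)/ma-def2-SVP (with p functions on hydrogen) in a conductor-like polarizable continuum model of water was 0.3 kcal/mol too high, which counts as a hit.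

On to the bonds, starting at the migrating carbon. The calculation has C5-C2 measuring 1.52 Å at the reactant end of the path and C5-C2 measuring 1.64 Å at the transition state.

Next the new bond. The isocyanate has C5-N1 measuring 1.41 Å at the product end of the path, and the optimised saddle point has C5-N1 measuring 1.99 Å at the transition state. The forecast of 2.05 Å for C5-N1 was 0.06 Å too long, which counts as a hit.

Now the bond to the bromine. The anion has N1-Br6 measuring 1.95 Å at the reactant end of the path, and the saddle point has N1-Br6 measuring 2.58 Å at the transition state. The forecast of 2.35 Å for N1-Br6 was 0.23 Å too short.

How far have the bonds come by then? Charges are IAO charges and bond orders are Wiberg bond orders in the IAO basis, at B3LYP-D3(BJ)/ma-def2-SVP (with p functions on hydrogen). The saddle point carries a bond order of 0.32 for C5-N1 at the transition state, a bond order of 0.64 for C5-C2 and a bond order of 0.31 for N1-Br6.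

On the bromine the calculation has Br6 with a charge of -0.09 e at the reactant end of the path and Br6 with a charge of -0.73 e at the transition state. The nitrogen has N1 with a charge of -0.59 e at the reactant end of the path and N1 with a charge of -0.35 e at the transition state.

Now the progress of each bond. C5-N1 has covered 30% of the way to its product bond order, and C5-C2 has covered 32% of the way to its product bond order. N1-Br6 has covered 67% of the way to its product bond order. The forecast that the migration would keep pace with bromide loss does not hold: bromide loss runs ahead. On average the three forming and breaking bonds stand at 43% of their change in bond order. The saddle point has a synchronicity of 0.73 at the transition state. The blind forecast that the transition state would be central holds: the saddle point is central.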